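Start with the ring of six reacting atoms at the saddle point, and read it from the reaction as drawn: `C[CH:5]=[CH2:8].N#C[CH:4](N)[NH2:2]>>[H]/[N:2]=[C:4](/N)C#N.C[CH2:5][CH3:8]`. In this step, as in every member of its class, two carbon-hydrogen bonds form, a carbon-hydrogen bond breaks, a hydrogen-nitrogen bond breaks, a carbon-nitrogen single bond becomes a double bond and a carbon-carbon double bond becomes a single bond; the members are steps that start from two molecules, all from a public data set and recomputed here. Of a structure only the changing bonds, and which of them have an atom in common, decide on membership; 10 non-hydrogen atoms is the largest member's size.

Which molecules meet here? One is propene, `[CH2:8]=[CH:5]C`, and the other is `N#C[CH:4](N)[NH2:2]`. What sits on C4? It carries a cyano group, an amino group with no label, the hydrogen H4 and the nitrogen N2. And on N2? Two hydrogens, one of them H2. In propene, C5 bears the methyl group and one hydrogen of its own, and C8 is the methylene end of the double bond.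

Which atoms make up the ring? At the saddle point it runs C4, H4, C5, C8, H2 and N2, in that order. What happens to H4? H4-C4 breaks and C5-H4 forms. And to H2? H2-N2 breaks and C8-H2 forms. What about the bonds between the heavy atoms? C4-N2 rises to a double bond, and C5-C8 drops to a single bond.

What is new in the products? In `[H]/[N:2]=[C:4](/N)C#N` it is the carbon-nitrogen double bond: N2 now bears one hydrogen, and C4 bears the cyano group and the amino group. In `C[CH2:5][CH3:8]`, which is propane, C5 now bears the former H4 and C8 bears the former H2.

The two barriers told here count from the separated molecules; in this class two molecules meet at the saddle point; all at B3LYP-D3(BJ)/def2-SVP, geometries and harmonic frequencies too, as ideal gases at 298.15 K and 1 atm each. A free energy of activation holds more than the electronic barrier: the changes in zero-point energy and thermal enthalpy, and the entropy change times minus the temperature. In free energy the barrier of this step reads 37.8 kcal/mol, in electronic energy 28.4 kcal/mol: they differ by the correction, +9.4 kcal/mol. The entropy term alone comes to +12.9 kcal/mol: at the saddle point two molecules move as one unit, and free motion has turned into vibration. In the 51 steps counted for this class the median correction is +8.4 kcal/mol, four in five from +7.5 kcal/mol to +9.2 kcal/mol; this step's correction lies over that range. An estimate for a further step of the class: its electronic barrier and 8.4 kcal/mol on top, give or take 0.9 kcal/mol; at least four counted steps in five bear that out. On this step the rule predicts 36.8 kcal/mol, the calculation finds 37.8 kcal/mol, 1.0 kcal/mol away, outside the margin. This step's electronic barrier is better taken from ωB97M-V/def2-TZVP, which on the same geometries gives 42.0 kcal/mol.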